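In `C=CC[N+:5](=[CH2:6])[O-:7].NC(=O)[CH:4]=[CH2:1]>>C=CC[N:5]1[CH2:6][CH2:1][C@H:4](C(N)=O)[O:7]1`, an allyl group sits on the nitrogen N5 of the left-hand molecule, and a carbamoyl group sits on C4 of the right-hand one. The step drawn here, read from left to right, is a 1,3-dipolar cycloaddition of a nitrone to an alkene. The left-hand molecule, `C=CC[N+:5](=[CH2:6])[O-:7]`, has N5 joined to three atoms: a carbon of the allyl group, the oxygen O7, and the methylene carbon C6 by a double bond. N5 carries a formal positive charge and O7 a formal negative one. The right-hand molecule, `[CH2:1]=[CH:4]C(N)=O`, is acrylamide: C1 is a methylene end, doubly bonded to C4, and C4 carries one hydrogen beside the carbamoyl group. Two bonds form: C6-C1 joins the two methylene carbons, and O7-C4 joins the oxygen to the carbon that bears the carbamoyl group. C6-N5 drops to a single bond, and C1-C4 drops to a single bond. The product, `C=CC[N:5]1[CH2:6][CH2:1][C@H:4](C(N)=O)[O:7]1`, has a five-membered ring of N5, C6, C1, C4 and O7, and its formal charges are gone. C4 is a stereocentre as drawn. Every barrier is taken from the separated molecules; all barriers rest on electronic energies from B3LYP-D3(BJ)/def2-SVP; the structures are the gas-phase ones throughout, and a solvent model is laid on them in single-point calculations. For this step the calculation gives a barrier of 4.7 kcal/mol in a conductor-like polarizable continuum model of acetonitrile and of 3.7 kcal/mol in the SMD (solvation model based on density) continuum model of acetonitrile, and the shift is -1.0 kcal/mol. Among the steps counted for the class, 513 in all, a median shift of -0.6 kcal/mol is found, and a span of -1.0 kcal/mol to -0.1 kcal/mol for eight of ten; this step, itself counted, lies at the lower edge of that span. Should a further step of the class come up, take 0.6 kcal/mol off its barrier in the conductor-like model of acetonitrile to estimate the one in the SMD model of acetonitrile; the margin that goes with the estimate is 0.5 kcal/mol (so far does the span reach from its median); the margin is on the shift alone, not on how true either model is; at 0.5 kcal/mol the margin is over half of the median's 0.6 kcal/mol: the rule says which way the barrier shifts rather than how far. Taking this step as the case, 4.7 kcal/mol less 0.6 kcal/mol is 4.1 kcal/mol, while the SMD model of acetonitrile gives 3.7 kcal/mol, a distance of 0.4 kcal/mol, inside the margin; with nothing taken off the gap would be 1.0 kcal/mol. On the same geometries the more reliable ωB97M-V/def2-TZVP puts this step's gas-phase barrier 7.1 kcal/mol higher than B3LYP-D3(BJ)/def2-SVP does.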